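How far along its path does the saddle point lie when trimethylsilyl azide adds to allyl methyl ether, and does this step go with others of its class?

The bonds to be made in `C[Si](C)(C)[N:2]=[N+:6]=[N-:4].COC[CH:1]=[CH2:8]>>COC[C@H:1]1[N:2]([Si](C)(C)C)[N:6]=[N:4][CH2:8]1` are N2-C1 and N4-C8. As drawn, from left to right, this step is a 1,3-dipolar cycloaddition of an azide to an alkene. Of the bonds already present, N2-N6 drops to a single bond, and C1-C8 drops to a single bond. N6-N4 is drawn as a double bond on both sides of the arrow, so the drawing shows no change there.

Now take the partners one at a time. The azide `C[Si](C)(C)[N:2]=[N+:6]=[N-:4]` is a chain of three nitrogen atoms. N2 stands at the inner end of the chain and carries the trimethylsilyl group, a silicon atom with three methyl groups on it. N6 is the middle atom, with a formal plus charge. N4 is the outer end, with a formal minus charge, and it bears no other group.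

The alkene `[CH2:8]=[CH:1]COC` has its double bond between C1 and C8. C8 is a bare methylene end with two hydrogens. C1 has one hydrogen and the methoxymethyl group. The silicon atom stands directly on a reacting atom, whereas the oxygen of the methoxymethyl group is separated from C1 by one methylene carbon.

Each end of the azide chain meets one carbon of the alkene: N2, with its silicon, meets C1, with its substituent, and the bare N4 meets the bare methylene C8. At the saddle point the reacting atoms form a ring of five atoms.

In the product `COC[C@@H:1]1[CH2:8][N:4]=[N:6][N:2]1[Si](C)(C)C` a path runs from N2 through N6, N4, C8 and C1 back to N2. N2 keeps the trimethylsilyl group and is joined to C1. N6 and N4 are joined by a double bond. C8 is a methylene carbon between N4 and C1, and C1 carries its hydrogen, the methoxymethyl group, N2 and C8. Both substituents therefore stand at the two ends of N2-C1, while the atoms of N4-C8 bear neither. The trimethylsilyl and methoxymethyl groups themselves stay as drawn throughout, and the product has no formal charges.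

How far a bond has come means the share that it has made of its change in Wiberg bond order between the path's two ends; energies are electronic, at B3LYP-D3(BJ)/def2-SVP, in the gas phase, counted from the complex of the two partners. The step has a barrier of 25.2 kcal/mol and a reaction energy of -12.0 kcal/mol. At the saddle point N2-C1 measures 2.11 Å (bond order 0.36) and N4-C8 measures 2.08 Å (bond order 0.41). 39%: so far, on the mean, the two forming bonds have come at the saddle point; over 434 steps of the class, computed alike, the median is 35%, and the middle eight tenths run from 26% to 39%: this step lies at the upper edge of that span, within a point of its end. These steps split at their median reaction energy, -21.0 kcal/mol: the more downhill half has its saddle points at a median of 34%, the other half at 37%: in this class the bonds have come less far at the saddle points of the more downhill steps; this step is of the less downhill half. Three classes computed alike, in the order of their median reaction energies, each with that median and with the median of how far the bonds have come at its saddle points: 57 steps of the kind a 1,3-dipolar cycloaddition of an azomethine imine to an alkyne: -58.7 kcal/mol, 24%; this step's own class, 434 steps: -21.0 kcal/mol, 35%; 333 steps of the kind a cheletropic loss of carbon monoxide from a cyclic ketone to a diene: +28.4 kcal/mol, 58%. Eight of ten or more of the steps of this step's class keep within 9 points of its median; allow for as much on a next step of the class; less far the more downhill that next step is.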